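In `Cl[C:6]1=[CH:1][CH:3]=[CH:5]C1` the chlorine sits on C6, one end of a five-membered ring's two double bonds, and C5 at the other end carries hydrogen. The ring's methylene carbon links these two ends. In the aldehyde `c1coc(C[CH:8]=[O:2])n1`, C8 carries hydrogen, the oxygen O2 and a methylene group, and that group leads to a five-membered ring holding oxygen and nitrogen.

What does the step make of these two molecules? As drawn, it is `Cl[C:6]1=[CH:1][CH:3]=[CH:5]C1.c1coc(C[CH:8]=[O:2])n1>>Cl[C@@:6]12C[C@@H:5]([CH:3]=[CH:1]1)[O:2][C@@H:8]2Cc1ncco1`. As drawn, from left to right, this step is a hetero-Diels-Alder reaction of a diene with a heterodienophile.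

Which bonds change? Two bonds form, C6-C8 and C5-O2. C8-O2 drops to a single bond, as do C6-C1 and C3-C5, and C1-C3 rises to a double bond. At the saddle point the reacting atoms form a ring of six atoms, and the transition state is exo.

Where do the structures come from? The saddle point and the minima on both sides were optimised at B3LYP-D3(BJ)/def2-SVP. Every other level is a single point on those geometries.

How far does the barrier differ from level to level? For the starting convention, the level is B3LYP-D3(BJ)/def2-SVP in the gas phase, the energies are given in electronic energy and a barrier is counted from the separated molecules, unless something else is named. Three of the other levels share a functional and differ in basis set. Taking the first of these three, in electronic energy in the gas phase, the change from B3LYP-D3(BJ)/def2-SVP to M06-2X/6-31G(d)//B3LYP-D3(BJ)/def2-SVP raises the barrier, counted from the separated molecules, by 2.5 kcal/mol. With the second basis set, in electronic energy in the gas phase, the change from B3LYP-D3(BJ)/def2-SVP to M06-2X/6-311+G(d,p)//B3LYP-D3(BJ)/def2-SVP raises the barrier, counted from the separated molecules, by 4.6 kcal/mol. With the third, in electronic energy in the gas phase, the change from B3LYP-D3(BJ)/def2-SVP to M06-2X/def2-TZVP//B3LYP-D3(BJ)/def2-SVP raises the barrier, counted from the separated molecules, by 6.9 kcal/mol. The remaining level has a different functional on the basis set of the optimisation, and there in electronic energy in the gas phase, the change from B3LYP-D3(BJ)/def2-SVP to ωB97X-D/def2-SVP//B3LYP-D3(BJ)/def2-SVP raises the barrier, counted from the separated molecules, by 3.3 kcal/mol.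

What are the barriers themselves? The calculation opens with a barrier that comes to 15.2 kcal/mol above the separated molecules, in electronic energy at B3LYP-D3(BJ)/def2-SVP in the gas phase. Next stands a barrier that comes to 17.7 kcal/mol above the separated molecules, in electronic energy at M06-2X/6-31G(d)//B3LYP-D3(BJ)/def2-SVP in the gas phase. Then comes a barrier that comes to 19.8 kcal/mol above the separated molecules, in electronic energy at M06-2X/6-311+G(d,p)//B3LYP-D3(BJ)/def2-SVP in the gas phase. The third basis set brings a barrier that comes to 22.1 kcal/mol above the separated molecules, in electronic energy at M06-2X/def2-TZVP//B3LYP-D3(BJ)/def2-SVP in the gas phase. The remaining level has a barrier that comes to 18.5 kcal/mol above the separated molecules, in electronic energy at ωB97X-D/def2-SVP//B3LYP-D3(BJ)/def2-SVP in the gas phase.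

Where does the product `Cl[C@]12C=C[C@H](C1)O[C@@H]2Cc1ncco1` lie against the separated molecules, level by level? The computed series begins with a reaction energy that comes to -11.2 kcal/mol between the separate, relaxed molecules of the two sides, in electronic energy at B3LYP-D3(BJ)/def2-SVP in the gas phase. Next is a reaction energy that comes to -17.9 kcal/mol between the separate, relaxed molecules of the two sides, in electronic energy at M06-2X/6-31G(d)//B3LYP-D3(BJ)/def2-SVP in the gas phase. After that comes a reaction energy that comes to -14.4 kcal/mol between the separate, relaxed molecules of the two sides, in electronic energy at M06-2X/6-311+G(d,p)//B3LYP-D3(BJ)/def2-SVP in the gas phase. The third basis set brings a reaction energy that comes to -12.2 kcal/mol between the separate, relaxed molecules of the two sides, in electronic energy at M06-2X/def2-TZVP//B3LYP-D3(BJ)/def2-SVP in the gas phase. The series ends with a reaction energy that comes to -15.3 kcal/mol between the separate, relaxed molecules of the two sides, in electronic energy at ωB97X-D/def2-SVP//B3LYP-D3(BJ)/def2-SVP in the gas phase.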